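Look at what sits on the reacting atoms in `F[C:10]([CH:3]=[C:7]=[O:6])=[O:4].C[C:1]#[CH:8]>>C[c:1]1[c:7](=[O:6])[cH:3][c:10](F)[o:4][cH:8]1`. The molecule `[O:6]=[C:7]=[CH:3][C:10](=[O:4])F` has two carbonyl-type ends joined through C3. At one end stands C10, which bears the fluorine atom and is double-bonded to O4, so that end is an acid fluoride. At the other end stands C7, the central carbon of the ketene, double-bonded to both O6 and C3. C3 itself carries one hydrogen and sits between C10 and C7. The partner `[CH:8]#[C:1]C` is propyne. Its C1 bears the methyl group, and its C8 is the terminal carbon and bears one hydrogen. The product is `Cc1coc(F)cc1=O`.

As drawn, from left to right, this step is a [4+2] cycloaddition of an alpha-oxoketene with an alkyne to a 4H-pyran-4-one.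

Now the bookkeeping, done as a chemist does it with a pencil. The ketene brings a chain of four atoms, O4, C10, C3 and C7. The alkyne brings two atoms, C8 and C1. The new bond O4-C8 joins the carbonyl oxygen of the acid fluoride to the terminal alkyne carbon. The new bond C7-C1 joins the ketene carbon to the methyl-bearing alkyne carbon. Two bonds form, and these two close a six-membered ring that runs C1, C7, C3, C10, O4, C8 and back to C1. Nothing is drawn as breaking outright, and the remaining changes are changes of bond order. C10-C3 rises to a double bond. O4-C10 drops to a single bond, and so does C3-C7. C8-C1 goes from the triple bond of the alkyne to the double bond of the ring.

In the product, each group can be read off by its place in the ring. The fluorine atom stays on C10, which is now bonded to the ring oxygen O4. The methyl group stays on C1, which is now bonded to C7, and C7 carries O6 as the ring ketone. C8 keeps its hydrogen and is bonded to O4, and C3 keeps its hydrogen and lies between C7 and C10.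

At B3LYP-D3(BJ)/def2-SVP in the gas phase: electronic energies, counted from the complex of the two partners; a bond's progress is the share made of its change in Wiberg bond order between the path's two ends. The step has a barrier of 21.5 kcal/mol and a reaction energy of -44.6 kcal/mol. The saddle point has O4-C8 at 2.24 Å (bond order 0.16) and C7-C1 at 2.09 Å (bond order 0.35). 24%: so far, on the mean, the two forming bonds have come at the saddle point; over 244 steps of the class, computed alike, the median is 24%, and the middle eight tenths run from 15% to 27%: this step lies inside that span. Cut in two at their median reaction energy, -58.4 kcal/mol, these steps part so: the more downhill half has its saddle points at a median of 23%, the other half at 25%: in this class the bonds have come less far at the saddle points of the more downhill steps; this step is of the less downhill half. Beside two other classes computed alike, from the most downhill on, each with its median reaction energy and the median of how far the bonds have come at its saddle points: this step's own class, 244 steps: -58.4 kcal/mol, 24%; 54 steps of the kind a transfer of two hydrogens from an amine borane to an imine: -19.8 kcal/mol, 38%; 37 steps of the kind a five-centre loss of nitrous acid from a nitroalkane: +18.9 kcal/mol, 61%. Of every 100 steps of this step's class 0 have the bond in O4-C8's place further along at the saddle point, 67 the one in C7-C1's place, and in 33 the two are level or no call can be made; in this step C7-C1 is the further along. A next step of this step's class has 9 points to allow for around the class's median: eight of ten or more of its steps keep within that; less far the more downhill that next step is. On the same geometries the more reliable ωB97M-V/def2-TZVP gives this step a barrier of 28.5 kcal/mol and a reaction energy of -39.7 kcal/mol. At ωB97M-V/def2-TZVP the median reaction energy for this step's class would be about -54 kcal/mol in place of -58.4 kcal/mol.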